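Which bonds have to be made and broken, named by their atom labels, in `CC[C:8]#[N+:6][CH2-:9].C[C@H](Br)[CH:7]=[O:4]>>CC[C:8]1=[N:6][CH2:9][O:4][C@H:7]1[C@H](C)Br`, and what sits at the reacting atoms?

As drawn, from left to right, this step is a 1,3-dipolar cycloaddition of a nitrile ylide to a carbonyl group.

Two bonds form, C8-C7 and C9-O4, and none breaks outright. C7-O4 drops to a single bond, and the triple bond between C8 and N6 is a double bond on the product side. The nitrile ylide on the left is an overall neutral molecule with two formal charges: N6 carries the positive one and C9, a methylene end, the negative one. C8 carries an ethyl group. The other partner is an aldehyde: C7 carries O4, one hydrogen and a carbon that bears bromine, a methyl group and a hydrogen, and that carbon is drawn with a defined configuration. The product is a single neutral molecule with a five-membered ring that holds one nitrogen and one oxygen. In it, C9 is a methylene group between N6 and O4, and neither C9 nor N6 carries a formal charge. C7 is a new stereocentre, also drawn with a defined configuration, and it bears O4, C8, its hydrogen and the bromine-bearing carbon.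

A reaction energy is the difference between the separate, relaxed molecules of the two sides; electronic energies in the gas phase are used throughout; one set of geometries, optimised at B3LYP-D3(BJ)/def2-SVP, serves both levels. The reaction energy of this step is -62.7 kcal/mol at M06-2X/def2-TZVP, -64.3 kcal/mol at ωB97M-V/def2-TZVP; the shift is -1.6 kcal/mol. In this class, with 51 steps counted, the median shift is -1.4 kcal/mol, with eight of ten between -1.8 kcal/mol and -1.0 kcal/mol; among those counted, this step lies inside that span. With a further step of this class in hand, the reaction energy at ωB97M-V/def2-TZVP is estimated as the one at M06-2X/def2-TZVP less 1.4 kcal/mol, with a margin of 0.4 kcal/mol, that span's farthest reach from its median; the margin is on the shift between the two levels alone, not on how accurate either level is. This step by the rule: -62.7 kcal/mol less 1.4 kcal/mol comes to -64.1 kcal/mol; the value computed at ωB97M-V/def2-TZVP is -64.3 kcal/mol; the difference, 0.2 kcal/mol, is inside the margin.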